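Student: How does the formyl group in this hydrazone reach the nitrogen, and how high is the climb?

Tutor: Let us begin with the drawing and read it slowly: `N/[N:8]=[CH:2]\[CH2:4][CH:6]=O>>N[N:8]([CH:6]=O)[CH:2]=[CH2:4]`. On the left, C4 is a methylene carbon with two neighbours that matter. One is the formyl carbon C6, which carries the carbonyl oxygen. The other is C2, which bears one hydrogen and is double-bonded to N8. N8 in turn carries an amino group. On the right, N8 has three groups on it: that same amino group, the formyl group, and a vinyl group made of C2 and C4. So the formyl group has moved from C4 to N8.

Now count what that move requires. N8-C6 forms and C6-C4 breaks, while N8-C2 drops to a single bond and C2-C4 rises to a double bond. The amino group stays on N8, the oxygen stays on C6, C4 keeps its two hydrogens, and C2 keeps its one. The reacting atoms N8, C2, C4 and C6 form a ring of four atoms at the transition state.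

Before we look at any energy, let us hear what a forecaster made of these structures with no calculation in hand. The forecaster pictured one passage through one transition state, with the path running in a single stage. The forecaster reasoned that the lone pair on N8 would reach toward the electrophilic carbon C6, and that the C6-C4 bond would loosen as the pi density of N8-C2 drifted onto C2-C4. The forecaster argued that a nucleophilic N8 and a carbonyl carbon at C6 would make N8-C6 change before C6-C4. The forecaster judged that the transition state would be central, since the carbon-carbon bond would have to stretch a good deal before the formyl carbon could bind to nitrogen. The forecaster reasoned that a cyclic passage with a migrating carbon would be costly.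

With those expectations on the table, we can walk the path from the reactant end. Energies are given in electronic energy at B3LYP-D3(BJ)/def2-SVP in the gas phase, unless something else is named, and a barrier is counted from the minimum at the reactant end of the path. Bond orders are Wiberg bond orders in the IAO basis.

Keep your eye on the formyl carbon C6, placed between its old partner and its new one. 24% into the stretch of the path in which the bonds change, the electronic energy at B3LYP-D3(BJ)/def2-SVP in the gas phase stands at 45.2 kcal/mol above the minimum at the reactant end of the path; N8-C6 is 2.35 Å long (bond order 0.13), C6-C4 is 1.97 Å long (0.58).

Where along this stretch does the top of the pass lie? The transition state comes at 44% of the stretch of the path in which the bonds change. The blind forecast that the transition state would be central holds: judged by how far the bond changes have come, the transition state is central.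

And how high is that top? The pass comes out as a 54.0 kcal/mol barrier in electronic energy above the minimum at the reactant end of the path at B3LYP-D3(BJ)/def2-SVP in the gas phase. Beside it stands a 57.1 kcal/mol barrier in electronic energy above the minimum at the reactant end of the path at ωB97M-V/def2-TZVP//B3LYP-D3(BJ)/def2-SVP in the gas phase. On the height of the pass, the blind forecast of 42.0 kcal/mol for the barrier in electronic energy above the minimum at the reactant end of the path at B3LYP-D3(BJ)/def2-SVP in the gas phase lies 12.0 kcal/mol under the calculated value.

Now the question you will want to ask next: do the two bonds at C6 change together, or one after the other? C6-C4 reaches half of its change at 28% of the stretch of the path in which the bonds change. N8-C6 reaches half of its change at 70% of that stretch. C6-C4 is further along than N8-C6 at the transition state. Concerning the sequence, the blind forecast that N8-C6 would change before C6-C4 along the path does not hold: along the path N8-C6 lags behind C6-C4. The forecast that the path would run in one stage holds: the path runs in one stage.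

Now look at the same two bonds at C6 once more, on the far side of the pass. 99% into the stretch of the path in which the bonds change, the electronic energy at B3LYP-D3(BJ)/def2-SVP in the gas phase stands at 19.6 kcal/mol above the minimum at the reactant end of the path; N8-C6 is 1.46 Å long (bond order 0.98), C6-C4 is 2.82 Å long (0.02). At 99% of that stretch the path is not yet at its end: the energy there lies 32.0 kcal/mol above the minimum at the product end of the path. Over the whole step the calculation gives a reaction energy of -12.4 kcal/mol in electronic energy between the minima at the two ends of the path at B3LYP-D3(BJ)/def2-SVP in the gas phase.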